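The question is which bonds have to be made and broken in `O=[C:6]1[CH2:5][CH:7]=[C:4](F)[C@@H:8](c2ccccc2)[O:9]1>>O=[C:6]=[O:9].F/[C:4]([CH:7]=[CH2:5])=[CH:8]\c1ccccc1`, and what the molecules on the two sides are. As drawn, from left to right, this step is a retro-hetero-Diels-Alder loss of carbon dioxide from a 3,6-dihydro-2-pyranone to a diene. Bonds C5-C6 and C8-O9 have to break, and no pair of atoms that stands unbonded in the reactant is joined in the products. The reactant `O=[C:6]1[CH2:5][CH:7]=[C:4](F)[C@@H:8](c2ccccc2)[O:9]1` is a lactone with six ring atoms. In it, C6 is the carbonyl carbon of the ester group and O9 is that group's ring oxygen. C5 is a methylene carbon, C8 is a stereocentre that bears the phenyl group, and C4 bears the fluorine. The product side holds carbon dioxide, `O=[C:6]=[O:9]`, and the open-chain diene `[CH2:5]=[CH:7]/[C:4](F)=[CH:8]/c1ccccc1`. With both bonds gone, C6 and O9 make up the carbon dioxide, and C5, C7, C4 and C8 make up the carbon chain of the diene. O9-C6 rises to a double bond. C5-C7 rises to a double bond, as does C4-C8, and C7-C4 drops to a single bond. In the diene, C8 is a stereocentre no longer. Across C4-C8 the diene is drawn with the fluorine and the phenyl group on the same side. Geometries, harmonic frequencies and energies are all computed at B3LYP-D3(BJ)/def2-SVP in the gas phase; throughout this class one molecule becomes two; both reaction energies are taken between the separate, relaxed molecules of the two sides, the reactant side's energy being taken off the product side's; 298.15 K, every species an ideal gas at 1 atm. This step has an electronic reaction energy of -5.2 kcal/mol; in free energy it stands at -19.3 kcal/mol: a correction of -14.1 kcal/mol. -12.0 kcal/mol is the entropy term by itself: splitting one molecule into two trades vibration for translation and rotation; the remaining -2.1 kcal/mol of the correction comes from zero-point energy and thermal enthalpy. Taking every class together, over 8,144 computed steps in which one molecule becomes two, none larger than 24 non-hydrogen atoms, the corrections centre on a median of -15.1 kcal/mol, with four in five between -17.1 kcal/mol and -13.3 kcal/mol; where no class is known, take 15.1 kcal/mol off the electronic reaction energy and keep a margin of 2.0 kcal/mol. The margin is too narrow for some kinds of splitting, though, which take off about 18 kcal/mol. For the 492 steps counted in this class alone the correction has a median of -14.5 kcal/mol and spans -15.2 kcal/mol to -13.7 kcal/mol in four cases of five; the step told here stands inside that range. On a further step of the class the estimate of the reaction energy in free energy is its electronic reaction energy less 14.5 kcal/mol, give or take 0.8 kcal/mol, as far as that range reaches from the median; a margin here is on the correction alone, not on the reaction energy's own accuracy. Here the rule by the count of molecules yields -20.3 kcal/mol and the calculation -19.3 kcal/mol: a gap of 1.0 kcal/mol, inside that rule's margin of 2.0 kcal/mol. Worked with the class's median, -5.2 kcal/mol less 14.5 kcal/mol comes to -19.7 kcal/mol, 0.4 kcal/mol from the computed -19.3 kcal/mol, inside the class's margin of 0.8 kcal/mol; on this step the class's rule is the closer of the two.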